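Notes to self on this one. The forecaster had the structures, the bonds that change, the level of calculation, the medium and the question, and it saw no number from the calculation. The step as drawn:

`Cn1c(nc2c1[n:5]cnc2NC(Nc1ccc(C)cc1)=O)-c1occc1.c1cc(ccc1F)[CH2:1][Br:9]>>c1(NC(=O)Nc2ccc(cc2)C)c2nc(n(C)c2[n+:5](cn1)[CH2:1]c1ccc(F)cc1)-c1ccco1.[Br-:9]`

Reading the drawing: the substrate has fused six- and five-membered rings, with a furan ring on the five-membered ring and a methyl group on one of its nitrogens. A urea arm on the six-membered ring ends in a methyl-substituted benzene ring. The fluorobenzyl bromide has fluorine para to the methylene carbon C1, and C1 bears Br9. N5 has no substituent on the left side. On the right it bears C1 and a formal positive charge. N5-C1 forms and C1-Br9 breaks, so two neutral molecules give a cation and bromide.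

What happens here is a displacement of halide from an alkyl halide by a pyridine-type nitrogen.

The forecaster pictured N5 attacking C1 from behind the carbon-bromine bond. It reasoned that the growing separation of charge would raise the barrier. Conjugation of the benzene ring with C1 should help, and bromide should help as a good leaving group. The forecaster judged the electron-poor fused ring to make N5 a less favourable nucleophile. It expected the carbon-bromine bond to be strongly stretched at the saddle point. The forecaster reasoned that the benzylic system would favour a loose transition state, with N5-C1 well above a normal single bond. The forecaster concluded with one figure for the barrier and one length for each changing bond.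

Now the calculation. Energies next: barriers start from the two partners' complex, in gas-phase electronic energy, except where stated. Both energies and geometries stem from a neural network potential named OrbMol v2.

For this step the calculation finds a barrier that comes to 33.4 kcal/mol. The blind forecast of 27.0 kcal/mol for the barrier lies 6.4 kcal/mol under the calculated value. The path was followed from one initial conformer.

On to the geometry. Bond orders (Wiberg) and charges come from GFN2-xTB. The two changing bonds carry an N5-C1 bond order of 0.36 in the transition structure and a C1-Br9 bond order of 0.43.

Take the bond to N5. The optimised structure shows N5-C1 of length 1.95 Å at the saddle. The guess of 2.05 Å for N5-C1 is 0.10 Å longer than the calculated value. Beside that stands an N5-C1 distance of 1.49 Å in the path's last minimum.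

On the bromine side there is a C1-Br9 distance of 1.96 Å at the reactant end, set against a C1-Br9 distance of 2.61 Å in the transition state. The forecast of 2.55 Å for C1-Br9 is 0.06 Å shorter than the calculated value. The potential imitates ωB97M-V in def2-TZVPD.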